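`Fc1ccccc1[C:8]#[N+:9][S-:6].CO[C:7]#[CH:4]`

Two bonds have to be made, C8-C7 and S6-C4, and both form in this one step between the two reactants: `Fc1ccccc1[C:8]#[N+:9][S-:6].CO[C:7]#[CH:4]>>CO[c:7]1[c:8](-c2ccccc2F)[n:9][s:6][cH:4]1`. No bond breaks as drawn: C8-N9 and C7-C4, each a triple bond in its reactant, stay on as ring bonds of the product.

The molecule `Fc1ccccc1[C:8]#[N+:9][S-:6]` carries an open chain of three heavy atoms, C8, N9 and S6. C8 is triply bonded to N9, N9 bears a formal positive charge and is singly bonded to S6, and S6 bears a formal negative charge and has no other neighbour. The remaining bond of C8 goes to a benzene ring, and the fluorine stands on the ring carbon next to the one that holds C8, which makes the group on C8 an ortho-fluorophenyl group.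

The partner `CO[C:7]#[CH:4]` is methoxyacetylene. The oxygen of its methoxy group sits directly on C7, and C4 at the other end of the triple bond carries one hydrogen.

The product `CO[c:7]1[c:8](-c2ccccc2F)[n:9][s:6][cH:4]1` is an isothiazole, a neutral five-membered ring of one sulfur, one nitrogen and three carbons, with the sulfur and the nitrogen as neighbours. Going round the ring, the atoms run C8, N9, S6, C4, C7 and back to C8. The ortho-fluorophenyl group stays on C8, which now stands between N9 and C7. The methoxy group stays on C7, between C8 and C4, so the two substituents occupy neighbouring ring carbons. The hydrogen stays on C4, next to S6. N9 and S6 carry no substituent, and the two formal charges of the chain are gone.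

This reaction's class has a card, which rests on 59 reactions of our own computing; each is, as drawn, a 1,3-dipolar cycloaddition of a nitrile sulfide to an alkyne, and has a path that joins its two ends; all of them are computed here along the path that bonds the substituted carbon of the alkyne to the carbon end of the dipole, and vary in the group on the nitrile sulfide's carbon and in the group on the triple bond. The level is ωB97M-V/def2-TZVP//B3LYP-D3(BJ)/def2-SVP in the gas phase, the energies are electronic, and a barrier counts from the separated molecules. On the card the middle eight tenths of the barriers run from 5.0 kcal/mol to 13.3 kcal/mol, around a median of 6.8 kcal/mol. The card's test on itself: each member is left out in turn and given the median of the others; the mean absolute error is 3.2 kcal/mol, and 37% of the estimates lie within two kcal/mol. Made without this reaction, the estimate is 6.8 kcal/mol. Its calculated barrier is 11.6 kcal/mol. Among the card's barriers this one lies inside the span that holds eight of ten. The estimate came out 4.8 kcal/mol too low, a miss larger than the card's mean error of 3.2 kcal/mol. At the saddle point, for C8-C7 the card's middle eight tenths run from 2.31 Å to 2.45 Å, the card's estimate is 2.40 Å, the calculated length 2.27 Å; for S6-C4 the card's middle eight tenths run from 2.55 Å to 2.75 Å, the card's estimate is 2.65 Å, the calculated length 2.77 Å. By how far its bonds have changed, this is an early transition state.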